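Start with what the drawing shows. The azide `N#CC[N:2]=[N+:9]=[N-:4]` carries a cyanomethyl group on N2, while N4 is its free terminal nitrogen and N9 sits between the two. The alkyne `[CH:5]#[C:7]B(OC)OC` bears a dimethyl boronate group on C7, and C5 is the terminal carbon with only a hydrogen. In the product `COB(OC)[c:7]1[cH:5][n:2](CC#N)[n:9][n:4]1` two new bonds have appeared: N2-C5 forms and N4-C7 forms. This closes a triazole ring with the boronate and the cyanomethyl group on opposite sides of it. At the transition state the reacting atoms form a ring of five atoms.

The forecaster reasoned that the boronate polarises the triple bond through the empty orbital on boron, but mistakenly concluded that the terminal carbon should be the nucleophilic end, when such a pi acceptor makes that carbon the electrophilic end. It reasoned that the cyanomethyl group should make the substituted nitrogen somewhat electrophilic, which is probably mistaken, as that nitrogen is normally the nucleophilic end of an azide. On these premises the forecaster judged this pairing of ends to be the electronically good one, and it expected the climb to be eased against a plain azide and a plain alkyne. The azide would still have to bend, and the forecaster expected that to keep the climb from being small. For the energy released, the forecaster argued that two pi bonds are traded for two sigma bonds, and it expected the ring made in the process to add to the release.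

Before any energy, the convention: what follows is electronic energy at ωB97M-V/def2-TZVP on geometries from B3LYP-D3(BJ)/def2-SVP in the gas phase wherever nothing else is named, with each barrier counted from the complex of the two partners. For this saddle point the calculation finds a barrier in electronic energy above the complex of the two partners at ωB97M-V/def2-TZVP//B3LYP-D3(BJ)/def2-SVP in the gas phase that comes to 20.8 kcal/mol. On the height of the climb, the blind forecast of 21.0 kcal/mol for the barrier in electronic energy above the complex of the two partners at ωB97M-V/def2-TZVP//B3LYP-D3(BJ)/def2-SVP in the gas phase was 0.2 kcal/mol too high, which counts as a hit. Across the whole step the same treatment yields a reaction energy of -62.6 kcal/mol in electronic energy between the minima at the two ends of the path at ωB97M-V/def2-TZVP//B3LYP-D3(BJ)/def2-SVP in the gas phase. The blind forecast of -57.0 kcal/mol for the reaction energy in electronic energy between the minima at the two ends of the path at ωB97M-V/def2-TZVP//B3LYP-D3(BJ)/def2-SVP in the gas phase was 5.6 kcal/mol too high.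

One saddle point can carry several barrier values, depending on the level applied to the fixed geometries. Side by side, with the saddle point and the minima on both sides kept as optimised at B3LYP-D3(BJ)/def2-SVP, the barrier in electronic energy above the complex of the two partners in the gas phase comes to 16.7 kcal/mol at B3LYP-D3(BJ)/def2-SVP, 16.5 kcal/mol at B3LYP/6-31G(d), 20.0 kcal/mol at M06-2X/6-31G(d), 19.9 kcal/mol at ωB97X-D/def2-SVP and 20.8 kcal/mol at ωB97M-V/def2-TZVP. Now the shifts, one at a time. Set against B3LYP-D3(BJ)/def2-SVP, B3LYP/6-31G(d)//B3LYP-D3(BJ)/def2-SVP moves the barrier, counted from the complex of the two partners, by 0.1 kcal/mol, which counts as about the same, both in electronic energy in the gas phase. Set against B3LYP-D3(BJ)/def2-SVP, M06-2X/6-31G(d)//B3LYP-D3(BJ)/def2-SVP raises the barrier, counted from the complex of the two partners, by 3.3 kcal/mol, both in electronic energy in the gas phase. Set against B3LYP-D3(BJ)/def2-SVP, ωB97X-D/def2-SVP//B3LYP-D3(BJ)/def2-SVP raises the barrier, counted from the complex of the two partners, by 3.2 kcal/mol, both in electronic energy in the gas phase.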